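`[H]/N=[CH:7]\[C:6](=[O:2])[NH:8]O`

Which groups sit on the reacting atoms? C6 is a carbonyl carbon, double-bonded to O2 and single-bonded to C7 and N8. C7 is the carbon of an imine group: it bears one hydrogen and a double bond to a nitrogen that carries a hydrogen of its own. N8 is an amide nitrogen, and it bears one hydrogen and a hydroxy group. The one reactant is an amide with a hydroxy group on its nitrogen, and its carbonyl carbon carries the imine group. The reaction as drawn is `[H]/N=[CH:7]\[C:6](=[O:2])[NH:8]O>>[O+:2]#[C-:6].[H]/N=[CH:7]\[NH:8]O`.

The steps classed with this one are steps that start from one molecule, taken from a public data set and computed anew; they share one pattern of bonds with it: a carbon-nitrogen bond forms, a carbon-carbon bond breaks, a carbon-nitrogen bond breaks and a carbon-oxygen double bond becomes a triple bond. The sorting looks at the changing bonds and at which of them share an atom, at nothing beyond in the molecule; the members hold up to 10 non-hydrogen atoms.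

What happens to the carbonyl carbon? C6-C7 breaks and N8-C6 breaks, so O2 is the only partner left to C6. C6-O2 rises to a triple bond, drawn with a formal minus charge on C6 and a formal plus charge on O2. This product is carbon monoxide.

What joins the two atoms that held C6? N8-C7 forms, and in the second product C7 bears N8 in the place of C6.

What shape do the reacting atoms take between these structures? At the saddle point C6, C7 and N8 form a three-membered ring, and O2 lies outside it.

The two barriers told here count from the minimum at the reactant end of the path; in this class one molecule passes through the saddle point; all at B3LYP-D3(BJ)/def2-SVP in the gas phase, the geometries and harmonic frequencies too. Zero-point energy is what a molecule's vibrations keep at absolute zero; a barrier takes in its change from starting point to saddle point. The electronic barrier of this step, 80.7 kcal/mol, becomes 77.1 kcal/mol with zero-point energy: the correction amounts to -3.6 kcal/mol. 61 steps counted for the class: a median correction of -3.0 kcal/mol, four in five between -3.6 kcal/mol and -2.3 kcal/mol; this step's correction lies at the lower end of that range. With only the electronic barrier of a further step in hand: take off 3.0 kcal/mol, keep 0.7 kcal/mol as margin; at least four of five counted steps lay inside. Tried on this step: 80.7 kcal/mol with 3.0 kcal/mol taken off comes to 77.7 kcal/mol; the calculation gives 77.1 kcal/mol: 0.6 kcal/mol off, inside the margin.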